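What sits next to the reacting atoms? In `[O:7]=[C:9]=[CH:4][C:10](=[O:3])C=O`, the ketene carbon C9 carries O7 and is joined to C4, and C4 is joined to C10. C10 bears the ketone oxygen O3 and a formyl group. In `[O:2]=[C:6]1CCC1`, C6 is the carbonyl carbon of a four-membered ring and O2 is its oxygen. The step as drawn is `O=C[C:10]([CH:4]=[C:9]=[O:7])=[O:3].C1C[C:6](=[O:2])C1>>O=C[C:10]1=[CH:4][C:9](=[O:7])[O:2][C:6]2(CCC2)[O:3]1`. The step drawn here, read from left to right, is a [4+2] cycloaddition of an alpha-oxoketene with a carbonyl compound to a 1,3-dioxin-4-one. The new bonds are O3-C6 and C9-O2, and C6 stays in its four-membered ring in `O=C[C:10]1=[CH:4][C:9](=[O:7])[O:2][C:6]2(CCC2)[O:3]1`. On the drawing, C10-C4 rises to a double bond, while O3-C10, C4-C9 and C6-O2 each drop to a single bond.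

What could be argued from the drawing alone? The forecaster reasoned that C9 would be strongly electrophilic, with the acyl and formyl groups pulling density off the chain. It reasoned that the carbonyl oxygen O2 should reach toward C9 first. The forecaster expected negative charge to gather on O3 and positive character on C6, and it reasoned that O3-C6 would close only after C9-O2 was well formed. The forecaster pictured a single transition state with the two bond formations staggered, so the path would run in two stages. The forecaster expected a step that gives off much energy to pull the transition state toward the reactant side, but it reasoned that the ring would still be open there. It concluded that the transition state would be central. The forecaster guessed the height of the barrier from the formyl group and the small-ring ketone, which should both help.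

None of that is to be taken on trust. Unless something else is named, an energy here is an electronic energy at B3LYP-D3(BJ)/def2-SVP in the gas phase, and a barrier is counted from the complex of the two partners. By bond order is meant the Wiberg bond order in the IAO basis, by charge the IAO charge.

In the calculation, how far apart are O3 and C6, and C9 and O2, near the start of the stretch? 1% into the stretch of the path in which the bonds change, the electronic energy at B3LYP-D3(BJ)/def2-SVP in the gas phase stands at 3.3 kcal/mol above the complex of the two partners; O3-C6 is 2.56 Å long (bond order 0.03), C9-O2 is 2.35 Å long (0.09).

Where does the transition state lie? The transition state lies at 46% of the stretch of the path in which the bonds change.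

And what do O3-C6 and C9-O2 look like there? 46% into the stretch of the path in which the bonds change, the electronic energy at B3LYP-D3(BJ)/def2-SVP in the gas phase stands at 5.4 kcal/mol above the complex of the two partners; O3-C6 is 2.22 Å long (bond order 0.16), C9-O2 is 1.85 Å long (0.38).

How is that point to be graded by bond order? The blind forecast that the transition state would be central does not hold: the two forming bonds have made 27% of their change in bond order at the transition state, on average: by that measure (under 40% early, over 60% late) it is early; where it lies on the way, in per cent of the stretch, is another measure.

Which of C9-O2 and O3-C6 changes before the other? The blind forecast that C9-O2 would change before O3-C6 along the path has the numbers leaning in its favour: they put C9-O2 ahead, though not by enough on every measure for a firm call.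

And the shape of the path? The forecast that the path would run in two stages does not hold: the path runs in one stage.

How high is the climb? Recomputed on the same geometry, the step has a barrier in electronic energy above the complex of the two partners at ωB97M-V/def2-TZVP//B3LYP-D3(BJ)/def2-SVP in the gas phase that comes to 8.4 kcal/mol. The path's own energies give a barrier in electronic energy above the complex of the two partners at B3LYP-D3(BJ)/def2-SVP in the gas phase that comes to 5.4 kcal/mol. The blind forecast of 17.0 kcal/mol for the barrier in electronic energy above the complex of the two partners at B3LYP-D3(BJ)/def2-SVP in the gas phase lies 11.6 kcal/mol over the calculated value.

Finally, the point at 46% of the stretch of the path in which the bonds change is not the path's end: its energy stands 25.3 kcal/mol above the minimum at the product end of the path. Overall the calculation gives a -19.9 kcal/mol reaction energy in electronic energy between the minima at the two ends of the path at B3LYP-D3(BJ)/def2-SVP in the gas phase.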